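How high is the barrier to opening this ring? I write the step down: `COc1ccc([C:3]2=[CH:5][O:8][C:6]2(C)C)cc1>>COc1ccc([C:3]([CH:5]=[O:8])=[C:6](C)C)cc1`. I read the left side. It holds a four-membered ring. Going round it, I meet C3, C5, O8 and C6. C3 carries the benzene ring with its methoxy group. C5 carries one hydrogen. C6 carries two methyl groups. The drawn double bond joins C3 and C5. Now the right side. The ring is gone and an aldehyde group stands on C3. One bond breaks: O8-C6. O8-C5 rises to a double bond. C3-C6 rises to a double bond. C5-C3 drops to a single bond.

The step drawn here, read from left to right, is a four-electron ring opening of a 2H-oxete.

That leaves me with questions. How long is O8-C6 at the saddle point? How far has it gone? Which atom shows a shift in charge, O8 or C6? I start with the breaking bond. The optimised reactant has an O8-C6 distance of 1.49 Å at the reactant end of the path, and the saddle point has an O8-C6 distance of 2.08 Å at the transition state. Next I need a definition: by bond order is meant the Wiberg bond order in the IAO basis, by charge the IAO charge, at B3LYP-D3(BJ)/def2-SVP. For the breaking bond I read an O8-C6 bond order of 0.42 at the transition state, and O8-C6 has made 57% of its change in bond order. Around the ring I read an O8-C5 bond order of 1.41, a C3-C6 bond order of 1.14 and a C5-C3 bond order of 1.44. Now the charges. On the oxygen, I compare O8 with a charge of -0.38 e at the reactant end of the path and O8 with a charge of -0.46 e at the transition state. On the carbon, I compare C6 with a charge of 0.26 e at the reactant end of the path and C6 with a charge of 0.26 e at the transition state.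

Where does the saddle point lie between the two ends? This is a central transition state. Does anything stand on the way to it? The path has a single stage.

I am ready for the energies. Energies are given in enthalpy at ωB97M-V/def2-TZVP//B3LYP-D3(BJ)/def2-SVP in the gas phase, unless something else is named, and a barrier is counted from the minimum at the reactant end of the path. The climb comes out as a barrier in enthalpy above the minimum at the reactant end of the path at ωB97M-V/def2-TZVP//B3LYP-D3(BJ)/def2-SVP in the gas phase that comes to 26.7 kcal/mol. Where does the step end? The drawn product comes with a reaction energy of -17.5 kcal/mol in enthalpy between the minima at the two ends of the path at ωB97M-V/def2-TZVP//B3LYP-D3(BJ)/def2-SVP in the gas phase.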